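How far along its path does the saddle point of this step lie, and where does that stand among steps of its kind?

Let us begin with the groups at the reacting atoms, as drawn in `c1cc([C:5]([CH2:6][CH2:2][CH:4]=[CH2:1])=[CH2:9])ccn1>>c1cc([C:5](=[CH2:6])[CH2:9][CH2:1][CH:4]=[CH2:2])ccn1`. C5 carries the one group on the reacting atoms that is something other than hydrogen: a pyridine ring. That ring has six atoms, five carbons and one nitrogen, and it is joined to the chain through the ring carbon across from the nitrogen. The nitrogen itself stands apart from the chain, with ring atoms between them. C4 bears one hydrogen. C1 and C9 are methylene ends with two hydrogens each, and C2 and C6 are methylene links with two hydrogens each. Next to C5 on the left side stand C6 and C9, and next to C4 stand C1 and C2.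

As drawn, from left to right, this step is a Cope rearrangement.

Now follow the labels from left to right. The reactant holds two carbon-carbon double bonds, one at each end of a chain: C5-C9 and C1-C4. Between them run the two methylene links, C6 and C2. In this step C1-C9 forms, joining the two methylene ends, and C2-C6 breaks, parting the two methylene links. One bond forms and one breaks. C5-C9 drops to a single bond and C1-C4 drops to a single bond. C6-C5 rises to a double bond and C4-C2 rises to a double bond.

C6 and C9 thus swap roles at C5: C6 is now the methylene end and C9 the link. C1 and C2 swap roles at C4 in the same way. C5 keeps its pyridine ring throughout. Erase the labels and the two sides are one and the same compound, `C=CCCC(=C)c1ccncc1`.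

The reacting atoms fall into two three-carbon units: C9, C5 and C6 in one, C1, C4 and C2 in the other. The middle carbon of the first unit bears the pyridine ring, and the middle carbon of the second bears hydrogen. In the reactant C2-C6 links the units, and in the product C1-C9 links them. At the saddle point the six reacting atoms form a ring, and that ring is a chair.

Counted from the minimum at the reactant end of the path, the energies are electronic, at B3LYP-D3(BJ)/def2-SVP in the gas phase; how far a bond has come is measured by the share made of its change in Wiberg bond order from end to end of the path. The barrier comes to 29.2 kcal/mol, the reaction energy to 0.0 kcal/mol. The saddle point in numbers: C1-C9 1.79 Å (bond order 0.68) and C2-C6 1.79 Å (bond order 0.68). There the two forming and breaking bonds have come 50% of their way on the mean; in its class, 509 steps computed alike, the median is 49% and eight of ten lie between 47% and 53%: this step lies inside that span. Of these steps the half with a reaction energy of -2.0 kcal/mol or under has its saddle points at a median of 48%, the other half at 50%: in this class the bonds have come less far at the saddle points of the steps with the lower reaction energies; this step is of the half with the higher reaction energies. Over 87 classes computed alike the classes' saddle points lie at a median of 27% in the most downhill third of the classes, by their median reaction energies (-107.9 kcal/mol to -31.5 kcal/mol), of 39% in the middle third and of 51% in the third at the uphill end (-9.5 kcal/mol to +39.7 kcal/mol); this step's class, at -2.0 kcal/mol, stands in the last third; for related steps textbooks know this direction, the more downhill the earlier the saddle point, as the Hammond postulate. On a next step of this step's class allow for 4 points to either side of the class's median: eight of ten or more of its steps lie within that; less far the lower that next step's reaction energy.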